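The question: for the step `O=[C:4]([CH:2]=[N+:9]=[N-:7])[CH2:5]C(F)(F)F>>[N:7]#[N:9].O=[C:4]=[CH:2][CH2:5]C(F)(F)F`, how high is the barrier and what does its top look like?

On seeing these structures, the forecaster reasoned that loss of dinitrogen should lead and that the migration of C5 should lag. The forecaster reasoned that C2-N9 would have to stretch first because the empty orbital developing at C2 could accept the migrating carbon only then. It expected C5 to begin bridging toward C2 while still clearly bound to C4. The forecaster expected a marked stretch of C2-N9 and a slight stretch of C5-C4. The forecaster inferred that the carbon skeleton would stay on the reactant side, and it concluded that the transition state would be early overall. The forecaster thought the trifluoromethyl group on C5 would draw electron density from the C5-C4 bond and would make C5 less willing to migrate toward C2. It reasoned that the carbonyl group would stabilise the diazo reactant by conjugation and that this stabilisation should be paid for when C2 loses its nitrogen. The forecaster judged that these costs would stand against the favourable loss of dinitrogen, and it expected them to raise the barrier relative to a simple alkyl case.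

As drawn, from left to right, this step is a Wolff rearrangement.

In the drawn reactant C4 carries the oxygen and is bonded to C2 and C5. C2 carries the nitrogen chain, with N9 attached to it and N7 at the end. C5 carries the trifluoromethyl group. On the other side N7 and N9 stand apart as dinitrogen, C2 lies between C4 and C5, and C4 keeps its oxygen. Reading the two sides against each other, C5-C2 forms, and C5-C4 and C2-N9 break. As drawn, C4-C2 rises to a double bond and N9-N7 rises to a triple bond.

Now the calculation, beginning with the bond to the departing nitrogen. The optimised geometry has C2-N9 measuring 1.31 Å at the reactant end of the path and C2-N9 measuring 2.27 Å at the transition state. The forecast of 1.95 Å for C2-N9 is 0.32 Å shorter than the calculated value.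

Next stands the bond from C5 to the carbonyl carbon. Here the calculation has C5-C4 measuring 1.53 Å at the reactant end of the path and C5-C4 measuring 1.62 Å at the transition state. The forecast of 1.62 Å for C5-C4 is exactly the calculated value and counts as a hit.

For the new bond the computed distances are C5-C2 measuring 2.18 Å and C5-C2 measuring 1.51 Å at the product end of the path. C5-C2 at the transition state, 2.18 Å, is longer than C5-C4, 1.62 Å.

Distances are one measure of how the bonds stand, and bond orders are another. The charges are IAO charges and the bond orders are of Wiberg's kind, in the IAO basis, at B3LYP-D3(BJ)/def2-SVP. The bond order of C2-N9 at the transition state, 0.17, is smaller than that of C5-C4, 0.76. The new bond carries a bond order of 0.20 for C5-C2 at the transition state. The remaining two bonds of the chain show a bond order of 1.37 for C4-C2 and a bond order of 2.97 for N9-N7.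

The atoms of the departing link can be read as well. The calculation places 0.26 e on N9 at the reactant end of the path and 0.04 e on N9 at the transition state. On the carbon side it places -0.30 e on C2 at the reactant end of the path and -0.21 e on C2 at the transition state.

How far has each bond come? C2-N9 has made 87% of its change in bond order. For the bond to the carbonyl carbon, C5-C4 has made 20% of its change in bond order. For the new bond, C5-C2 has made 20% of its change in bond order. C2-N9 is further along than C5-C4 at the transition state, and along the path C2-N9 changes before C5-C2. The path runs in one stage. The three forming and breaking bonds have made 43% of their change in bond order on average at the transition state. The blind forecast that the transition state would be early does not hold: the transition state is central.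

What remains is the energy. Barriers are counted from the minimum at the reactant end of the path; unless something else is named they are given in free energy (harmonic, 1 atm), in the gas phase, at ωB97M-V/def2-TZVP//B3LYP-D3(BJ)/def2-SVP. For the step as a whole the calculation gives a -43.2 kcal/mol reaction energy in free energy (harmonic, 1 atm) between the minima at the two ends of the path at ωB97M-V/def2-TZVP//B3LYP-D3(BJ)/def2-SVP in the gas phase. In the same calculation the climb itself comes out as a 31.3 kcal/mol barrier in free energy (harmonic, 1 atm) above the minimum at the reactant end of the path at ωB97M-V/def2-TZVP//B3LYP-D3(BJ)/def2-SVP in the gas phase. The blind forecast of 27.0 kcal/mol for the barrier in free energy (harmonic, 1 atm) above the minimum at the reactant end of the path at ωB97M-V/def2-TZVP//B3LYP-D3(BJ)/def2-SVP in the gas phase lies 4.3 kcal/mol under the calculated value.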